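The bonds to be made and broken can be read off this reaction by their labels: `C[N:2]1[C:10](=[O:5])[C:4](=[O:6])[CH:8]=[C:3]1c1cccc([N+](=O)[O-])c1>>C/[N:2]=[C:3](\c1cccc([N+](=O)[O-])c1)[CH:8]=[C:4]=[O:6].[C-:10]#[O+:5]`. The step drawn here, read from left to right, is a loss of carbon monoxide from a pyrrole-2,3-dione to an imidoylketene. Two bonds break, N2-C10 and C10-C4, and both of them end at C10. No bond forms between atoms that stand apart in the reactant `CN1C(=O)C(=O)C=C1c1cccc([N+](=O)[O-])c1`.

That reactant is a five-membered ring made of N2, C10, C4, C8 and C3. N2 is the ring nitrogen and carries a methyl group. C10 and C4 are neighbouring carbonyl carbons, C10 with O5 and C4 with O6, and C10 sits between N2 and C4. C8 carries one hydrogen and is joined to C3 by the ring's carbon-carbon double bond. C3 is bonded to N2 as well and carries the aryl group, a phenyl ring with a nitro group in the meta position.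

With both of its ring bonds broken, C10 leaves with O5 and nothing else, as carbon monoxide, `[C-:10]#[O+:5]`. C10-O5 is drawn as a double bond on the left and as a triple bond on the right, with a formal negative charge on C10 and a formal positive charge on O5. The four ring atoms that remain open into a chain, `C/[N:2]=[C:3](/[CH:8]=[C:4]=[O:6])c1cccc([N+](=O)[O-])c1`. N2-C3 rises to a double bond, which makes N2 an imine nitrogen that keeps its methyl group, and C3 keeps the aryl group. C8-C3 drops to a single bond. C4-C8 rises to a double bond, so C4 now bears double bonds to C8 and to O6, and C8 keeps its hydrogen.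

Gas phase, electronic energies, barriers from the reactant at its lowest located minimum; the geometries come from B3LYP-D3(BJ)/def2-SVP. At B3LYP-D3(BJ)/def2-SVP this step's barrier is 44.7 kcal/mol, at B3LYP-D3(BJ)/def2-TZVP 39.9 kcal/mol: a move by -4.8 kcal/mol. Eight of ten of the 125 steps of its class computed alike show a move between -5.6 kcal/mol and -4.6 kcal/mol, with a median of -5.1 kcal/mol: this step lies inside that span. A next step of this class computed alike: its barrier at B3LYP-D3(BJ)/def2-SVP plus the class's median, give or take 0.5 kcal/mol, is what to expect at B3LYP-D3(BJ)/def2-TZVP: it held in eight of ten or more of these steps. For this step too the sum came within the allowance: 39.6 kcal/mol, 0.3 kcal/mol from its barrier at B3LYP-D3(BJ)/def2-TZVP; taken as it is, the barrier at B3LYP-D3(BJ)/def2-SVP misses that at B3LYP-D3(BJ)/def2-TZVP by 4.8 kcal/mol; this step is itself among the 125 steps counted.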